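How high is the barrier for this step, and what does that number become at other levels of theory?

Let us begin with the drawing, and hold back the energies for a moment. Here is the step: `Fc1cc(F)cc([C:3]#[N+:8][S-:5])c1.FC(F)(F)[C:7]#[CH:2]>>Fc1cc(F)cc(-[c:3]2[n:8][s:5][cH:2][c:7]2C(F)(F)F)c1`. Take the left-hand partner. C3 carries an aryl ring with two fluorine atoms on it, and C3 is triple-bonded to N8. N8 in turn carries S5, and the formal charges are plus on N8 and minus on S5. Now the alkyne. C7 bears the trifluoromethyl group, and C2 bears a hydrogen. On the right stands a five-membered ring.

Walk around that ring and you can see what has to happen. C3-C7 forms, and S5-C2 forms. C3-N8 and C7-C2, each drawn triple on the left, both sit inside the ring on the right. In the product, then, the aryl ring on C3 stands next to the trifluoromethyl group on C7, and the hydrogen stays on C2, which is bonded to the sulfur.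

As drawn, from left to right, this step is a 1,3-dipolar cycloaddition of a nitrile sulfide to an alkyne.

The saddle point and the minima on both sides were optimised at B3LYP-D3(BJ)/def2-SVP. Each other level here is a single-point calculation on those structures. That leaves three open questions. How high is the saddle point at the level that found it? How much energy separates the two sides of the step? And what do the other two levels give for this same saddle point?

Let me fix the convention now: unless something else is named, an energy here is an electronic energy at B3LYP-D3(BJ)/def2-SVP in the gas phase, and a barrier is counted from the separated molecules. For the height, the calculation gives a 3.3 kcal/mol barrier in electronic energy above the separated molecules at B3LYP-D3(BJ)/def2-SVP in the gas phase. For the two sides, we have a reaction energy in electronic energy between the separate, relaxed molecules of the two sides at B3LYP-D3(BJ)/def2-SVP in the gas phase that comes to -86.2 kcal/mol.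

Now take the next single-point calculation. It yields a 3.0 kcal/mol barrier in electronic energy above the separated molecules at PBE0-D3(BJ)/def2-SVP//B3LYP-D3(BJ)/def2-SVP in the gas phase. Alongside that barrier stands a reaction energy in electronic energy between the separate, relaxed molecules of the two sides at PBE0-D3(BJ)/def2-SVP//B3LYP-D3(BJ)/def2-SVP in the gas phase that comes to -96.7 kcal/mol. What is the shift against the geometry's own level? Going from B3LYP-D3(BJ)/def2-SVP to PBE0-D3(BJ)/def2-SVP//B3LYP-D3(BJ)/def2-SVP, in electronic energy in the gas phase, moves the barrier, counted from the separated molecules, by 0.3 kcal/mol, which counts as about the same.

One more single-point calculation remains. Here the saddle point comes out with a 6.3 kcal/mol barrier in electronic energy above the separated molecules at ωB97X-D/def2-SVP//B3LYP-D3(BJ)/def2-SVP in the gas phase. For the two sides, this level has a reaction energy in electronic energy between the separate, relaxed molecules of the two sides at ωB97X-D/def2-SVP//B3LYP-D3(BJ)/def2-SVP in the gas phase that comes to -93.4 kcal/mol. Once more, we ask for the shift. Going from B3LYP-D3(BJ)/def2-SVP to ωB97X-D/def2-SVP//B3LYP-D3(BJ)/def2-SVP, in electronic energy in the gas phase, raises the barrier, counted from the separated molecules, by 3.0 kcal/mol.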